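`COC(=O)[N-:7][N+:2](C)=[CH2:3].Cl[C:9]#[CH:8]>>COC(=O)[N:7]1[N:2](C)[CH2:3][CH:8]=[C:9]1Cl`

`CCC(=O)[N-:7][N+:2](C)=[CH2:3].Cl[C:9]#[CH:8]>>CCC(=O)[N:7]1[N:2](C)[CH2:3][CH:8]=[C:9]1Cl`

Taken from left to right as drawn, each of the two reactions is a 1,3-dipolar cycloaddition of an azomethine imine to an alkyne.

Common to both members is the alkyne, with its triple bond between C8 and C9, hydrogen on C8 and chlorine on C9. Common too is the core of the other molecule: the atoms C3, N2 and N7 stand in a row, C3 is a methylene end, N2 carries a methyl group and a positive formal charge, and N7 carries a negative formal charge and an acyl group. On the left-hand side of each reaction stand these two separate molecules. On the right-hand side stands one molecule with a five-membered ring of N7, N2, C3, C8 and C9. That ring holds two bonds that the left-hand side lacks, C3-C8 and N7-C9. Drawn double on the left, C3-N2 is single on the right; drawn triple on the left, C8-C9 is double on the right. No bond is gone, and both formal charges are gone. The one group that is changed stands on the carbonyl carbon of the acyl group: methoxy in the methoxy member, ethyl in the ethyl member. On each side that carbonyl carbon is bonded to N7, and it is the one atom between the changed group and N7.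

What is compared throughout is the reaction energy at B3LYP-D3(BJ)/def2-SVP in the gas phase; both reaction energies are defined alike: the difference between the separate, relaxed molecules of the two sides, with the left-hand side subtracted; lower means more negative or less positive, and a lower member is named only where the two differ by more than 1.0 kcal/mol; structures are not part of the comparison: reactants and products are those of B3LYP-D3(BJ)/def2-SVP, and so are the harmonic frequencies; a molecule's zero-point-corrected energy takes in, beside the electronic energy, the energy that its harmonic vibrations keep at absolute zero.

For the reaction energy in electronic energy the calculation returns -69.6 kcal/mol for the methoxy member and -66.1 kcal/mol for the ethyl member; the methoxy member's reaction energy is the lower of the two, by 3.5 kcal/mol.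

The methoxy member has a reaction energy of -65.6 kcal/mol in the zero-point-corrected energy, the ethyl member one of -62.1 kcal/mol; the difference comes to 3.5 kcal/mol, and the lower value belongs to the methoxy member.

The ethyl member's reaction energy less the methoxy member's equals the energy of an exchange on paper, in which the ethyl member's reaction runs forwards and the methoxy member's backwards.

Between electronic energy and the zero-point-corrected energy the shifts in reaction energy are +4.0 kcal/mol for the methoxy member, +4.0 kcal/mol for the ethyl member: the difference stays at +3.5 kcal/mol, the same to the tenth.

For 263 counted pairs from 257 reactions of the class, 0.1 kcal/mol is the median size of a difference's change, 4.4 kcal/mol that of a reaction energy's shift; in eight pairs out of ten the change is 0.3 kcal/mol or less; for the 197 pairs that can be ranked in electronic energy, the ranking in the zero-point-corrected energy is the same in 194, reversed in none and too close to call in 3; this pair was itself counted for the class.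

If a further pair from the class is to be judged, take the difference as it stands in electronic energy and use that value in the zero-point-corrected energy: eight pairs out of ten stay within 0.3 kcal/mol; the ranking is kept in 194 of 197 ranked pairs; a difference changes by 0.1 kcal/mol in the median, a reaction energy on its own shifts by 4.4 kcal/mol: at least twice as much; the counts compare one setting with the other and give no verdict on the harmonic treatment.

In this pair the difference is the same to the tenth at both settings, within the rule's 0.3 kcal/mol; the ranking is the same both times: the methoxy member lies lower in electronic energy and in the zero-point-corrected energy.

How often such an estimate holds was counted on some computed cases of the class; for further cases it may hold less often.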